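Look at what sits on the reacting atoms in `C=C/[CH:7]=[N+:3](/C)[O-:5].FC(F)[C:1]1=[CH:9]CCC1>>C=C[C@@H:7]1[N:3](C)[O:5][C@@H:9]2CCC[C@:1]12C(F)F`. On the left, C7 carries a vinyl group and one hydrogen, and its neighbour N3 carries a methyl group and O5. On the right, C1 carries a difluoromethyl group and C9 carries one hydrogen, and both are ring carbons of a five-membered ring. C7 bonds to C1 and O5 bonds to C9, so two new bonds form and a second five-membered ring closes. C7-N3 drops to a single bond, and C1-C9 drops to a single bond. C1 ends up with four carbon neighbours.

The step drawn here, read from left to right, is a 1,3-dipolar cycloaddition of a nitrone to an alkene.

The group on the reacting carbon of the ring sits under the dipole's middle atom, and the ring that holds the reacting double bond points away from that atom.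

The forecaster reasoned that the vinyl group on C7 should make the dipole less reactive at that end. It reasoned that building a quaternary center at C1 should add a cost of its own. The forecaster judged that both effects should push the barrier upward. The forecaster reasoned that the step should give off energy because two pi bonds turn into two sigma bonds. It expected the quaternary center and the lost vinyl conjugation to trim that gain.

To put numbers on the barrier, the level is ωB97M-V/def2-TZVP//B3LYP-D3(BJ)/def2-SVP in the gas phase, the energies are given in electronic energy and a barrier is counted from the separated molecules, unless something else is named. The calculation arrives at a barrier that comes to 12.0 kcal/mol above the separated molecules, in electronic energy at ωB97M-V/def2-TZVP//B3LYP-D3(BJ)/def2-SVP in the gas phase. The blind forecast of 19.0 kcal/mol for the barrier in electronic energy above the separated molecules at ωB97M-V/def2-TZVP//B3LYP-D3(BJ)/def2-SVP in the gas phase came out 7.0 kcal/mol too high.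

That is the bare electronic figure, and other kinds of energy can be read at the same saddle point. Zero-point energy is the vibrational energy that a molecule keeps even at absolute zero. With that term included, the climb stands at a barrier that comes to 13.4 kcal/mol above the separated molecules, in electronic energy with zero-point energy at ωB97M-V/def2-TZVP//B3LYP-D3(BJ)/def2-SVP in the gas phase. Enthalpy comes next, with a barrier that comes to 12.5 kcal/mol above the separated molecules, in enthalpy at ωB97M-V/def2-TZVP//B3LYP-D3(BJ)/def2-SVP in the gas phase. Free energy brings a barrier that comes to 27.9 kcal/mol above the separated molecules, in free energy (harmonic, 1 atm) at ωB97M-V/def2-TZVP//B3LYP-D3(BJ)/def2-SVP in the gas phase. Treating the low modes differently yields a barrier that comes to 28.1 kcal/mol above the separated molecules, in free energy (low modes after Grimme, 1 atm) at ωB97M-V/def2-TZVP//B3LYP-D3(BJ)/def2-SVP in the gas phase. Changing the standard state gives a barrier that comes to 26.0 kcal/mol above the separated molecules, in free energy (harmonic, 1 M) at ωB97M-V/def2-TZVP//B3LYP-D3(BJ)/def2-SVP in the gas phase. Both changes at once give a barrier that comes to 26.2 kcal/mol above the separated molecules, in free energy (low modes after Grimme, 1 M) at ωB97M-V/def2-TZVP//B3LYP-D3(BJ)/def2-SVP in the gas phase.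

So far every count began at the separated molecules. There is a second place to start. From there the calculation shows a barrier that comes to 19.8 kcal/mol above the complex of the two partners, in electronic energy at ωB97M-V/def2-TZVP//B3LYP-D3(BJ)/def2-SVP in the gas phase. The free-energy count from that complex comes to a barrier that comes to 23.7 kcal/mol above the complex of the two partners, in free energy (harmonic, 1 atm) at ωB97M-V/def2-TZVP//B3LYP-D3(BJ)/def2-SVP in the gas phase. A chemist quoting this step has to say which start is meant. As for the distance between the two zeros, counted from the complex of the two partners the barrier in electronic energy at B3LYP-D3(BJ)/def2-SVP in the gas phase is 11.8 kcal/mol higher than counted from the separated molecules. One caution: in a basis of this size each partner borrows the other's basis functions once the two are close, which lowers the complex and the transition state by a few kcal/mol against the separated molecules (basis-set superposition).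

Where does the step lead? The blind forecast of -24.0 kcal/mol for the reaction energy in electronic energy between the separate, relaxed molecules of the two sides at ωB97M-V/def2-TZVP//B3LYP-D3(BJ)/def2-SVP in the gas phase came out 9.6 kcal/mol too high. The step delivers a reaction energy that comes to -33.6 kcal/mol between the separate, relaxed molecules of the two sides, in electronic energy at ωB97M-V/def2-TZVP//B3LYP-D3(BJ)/def2-SVP in the gas phase. The path carries a reaction energy that comes to -23.2 kcal/mol between the minima at the two ends of the path, in electronic energy at ωB97M-V/def2-TZVP//B3LYP-D3(BJ)/def2-SVP in the gas phase. It also carries a reaction energy that comes to -13.8 kcal/mol between the minima at the two ends of the path, in electronic energy at B3LYP-D3(BJ)/def2-SVP in the gas phase.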